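On seeing `c1c(c(F)c([C@H:2]2[C@H](C[C@H](N2C)C(OC)=O)C#N)cc1)F.c1cccc2c1C([N:5](C2=O)[O:3])=O>>O=C(OC)[C@@H]1C[C@@H]([C:2](N1C)c1c(F)c(F)ccc1)C#N.[OH:3][N:5]1C(c2ccccc2C1=O)=O`, the forecaster reasoned that the electrophilic phthalimide oxyl would match C2 well, a hydridic carbon next to the ring nitrogen and benzylic. In kind, the step is a hydrogen atom transfer to the phthalimide N-oxyl radical. The substrate is a five-membered ring closed by a methylated nitrogen, with the ester group, the cyano group and the difluorophenyl ring on its carbons. The phthalimide oxyl bears its radical on O3, which is bonded to N5. In the drawn reaction C2-H2 breaks and H2-O3 forms. The forecaster saw the drawings, the changing bonds, the method and the questions, but no number.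

The forecaster reasoned that the nitrogen lone pair would donate into the developing radical centre. It reasoned that this donation should stabilise the partial positive charge on carbon in a polar transition state. The aryl ring should add some benzylic delocalisation. Two features should work against this. The forecaster argued that the cyano group on the neighbouring carbon would withdraw electron density inductively. The difluorinated ring was thought to be electron-poor as well. Both should reduce the hydridic character of the carbon-hydrogen bond, so the barrier should be higher than for a simple benzylic amine. The forecaster judged that the new oxygen-hydrogen bond would be stronger than this doubly activated carbon-hydrogen bond. A modestly exothermic transfer was expected from this comparison. The forecaster concluded with one estimate for the barrier. Such a transfer should have a nearly central transition state. The forecaster reasoned that C2-H2 would be stretched at that transition state. It reasoned that H2-O3 would be the shorter of the two distances because oxygen-hydrogen bonds should be inherently shorter than carbon-hydrogen bonds at comparable bond order.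

The origin of both energies and geometries is OrbMol v2, which is a neural network potential. The potential stands in for ωB97M-V/def2-TZVPD. Every electronic energy holds a correction from a small network taught on related steps at the potential's target DFT level. The measure is gas-phase electronic energy, from the complex of the two partners. The calculation finds a 16.4 kcal/mol barrier. The blind forecast of 9.5 kcal/mol for the barrier came out 6.9 kcal/mol too low. The barrier counts from one conformer and arrangement of the partners, and a lower one may exist.

The geometries come next. In the phthalimide oxyl N5-O3 shows N5-O3 at 1.25 Å at the start of the path; the transition state has an N5-O3 separation of 1.32 Å at the saddle and the product side has N5-O3 of length 1.36 Å in the path's last minimum. On the substrate side the reactant has C2-H2 measuring 1.10 Å in the path's first minimum, and the optimised saddle point has C2-H2 measuring 1.26 Å in the transition structure. The forecast of 1.27 Å for C2-H2 proved 0.01 Å too long. The product carries H2-O3 measuring 0.98 Å at the product end, and the saddle point has H2-O3 at 1.34 Å at the saddle point. The forecast of 1.24 Å for H2-O3 turned out 0.10 Å too short. The electronic energies hold no zero-point energy, while a hydrogen moves in this step. A hydrogen bond that is not drawn joins the former H2 to a nitrogen (one bond from C2) at the end.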